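Student: What happens to the silyl group in `FC(F)/[CH:7]=[CH:3]\[CH2:5][SiH3:4]>>FC(F)[C@H:7]([CH:3]=[CH2:5])[SiH3:4]`?

Tutor: Start with the structures. On the left, Si4 sits on the methylene carbon C5, and C5 is joined to C3. C3 is double-bonded to C7, and C7 carries the difluoromethyl group. On the right, C7 bears both the silyl group and the difluoromethyl group, while C3 and C5 make up a terminal double bond. As drawn, from left to right, this step is a 1,3-silyl shift of an allylsilane.

Now list the changes. Si4-C7 forms and Si4-C5 breaks. C3-C7 drops to a single bond, and C5-C3 rises to a double bond. That leaves several open questions. How long are the two silicon-carbon contacts at the saddle point? How far has each bond come? Where does the charge go? How high is the climb, and where does the step end?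

Take the lengths. The two ends of the path have an Si4-C5 distance of 1.90 Å at the reactant end of the path and an Si4-C7 distance of 1.92 Å at the product end of the path. The optimised saddle point has Si4-C7 at 2.36 Å and Si4-C5 at 2.37 Å at the transition state.

Next, progress. The bond orders are of Wiberg's kind, in the IAO basis and the charges are IAO charges, at B3LYP-D3(BJ)/def2-SVP. The saddle point carries an Si4-C7 bond order of 0.24 at the transition state and an Si4-C5 bond order of 0.25. In terms of change, Si4-C7 has made 26% of its change in bond order, and Si4-C5 has made 74% of its change in bond order. At the transition state, Si4-C5 is further along than Si4-C7. The transition state is central, and along the path the bonds change in one stage.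

What about the two carbons that exchange the silicon? The calculation has C5 with a charge of -0.52 e at the reactant end of the path and C5 with a charge of -0.39 e at the transition state. The receiving carbon has C7 with a charge of -0.21 e at the reactant end of the path and C7 with a charge of -0.36 e at the transition state.

That brings us to the climb. Energies are given in free energy (harmonic, 1 atm) at ωB97M-V/def2-TZVP//B3LYP-D3(BJ)/def2-SVP in the gas phase, unless something else is named, and a barrier is counted from the reactant at its lowest located minimum. The calculation gives a 48.2 kcal/mol barrier in free energy (harmonic, 1 atm) above the reactant at its lowest located minimum at ωB97M-V/def2-TZVP//B3LYP-D3(BJ)/def2-SVP in the gas phase. The step ends with a reaction energy of -0.6 kcal/mol in free energy (harmonic, 1 atm) between the separate, relaxed molecules of the two sides at ωB97M-V/def2-TZVP//B3LYP-D3(BJ)/def2-SVP in the gas phase.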